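`[CH:3]#[N+:7][NH-:4].C1CC1[C:5]#[CH:8]`

At the saddle point the reacting atoms C3, N7, N4, C5 and C8 form a ring of five atoms, and in that ring the bonds change. The step drawn here, read from left to right, is a 1,3-dipolar cycloaddition of a nitrile imine to an alkyne. On the left stand two molecules, `[CH:3]#[N+:7][NH-:4]` and `[CH:8]#[C:5]C1CC1`. In `[CH:3]#[N+:7][NH-:4]`, C3 carries one hydrogen and a triple bond to N7; N7 bears a formal positive charge, and its neighbour N4 bears a formal negative charge and one hydrogen. In `[CH:8]#[C:5]C1CC1`, a triple bond joins C5 to C8; C5 carries the cyclopropyl ring and C8 one hydrogen. Two bonds form, C3-C8 and N4-C5. The product `[cH:3]1[cH:8][c:5](C2CC2)[nH:4][n:7]1` is a five-membered ring with two neighbouring nitrogen atoms, N4 and N7. The cyclopropyl ring stands on C5, next to N4, which keeps its hydrogen, and the hydrogens on C3 and C8 stay on their carbons. Both triple bonds of the left side are gone from the drawn product.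

The saddle point of this step and the minima on both sides were optimised at B3LYP-D3(BJ)/def2-SVP in gas phase; B3LYP/6-31G(d) and ωB97X-D/def2-TZVP are single points on those geometries. What does leaving the geometry's own level do to the barrier? How high is the barrier at each of the three levels? What reaction energy does each level give? Energies are given in electronic energy at B3LYP-D3(BJ)/def2-SVP in the gas phase, unless something else is named, and a barrier is counted from the separated molecules.

The shifts come first, beginning with the level whose name opens like that of the geometry's own. Going from B3LYP-D3(BJ)/def2-SVP to B3LYP/6-31G(d)//B3LYP-D3(BJ)/def2-SVP, in electronic energy in the gas phase, raises the barrier, counted from the separated molecules, by 3.1 kcal/mol. The other single-point level differs in both halves of its name, functional and basis set. Going from B3LYP-D3(BJ)/def2-SVP to ωB97X-D/def2-TZVP//B3LYP-D3(BJ)/def2-SVP, in electronic energy in the gas phase, raises the barrier, counted from the separated molecules, by 4.7 kcal/mol.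

The barriers themselves come next, opening with the geometry's own level and then taking the others in the same order. On the geometries optimised at B3LYP-D3(BJ)/def2-SVP, the saddle point's and those of the minima on both sides, the barrier in electronic energy above the separated molecules in the gas phase comes to 6.9 kcal/mol at B3LYP-D3(BJ)/def2-SVP, 10.0 kcal/mol at B3LYP/6-31G(d) and 11.6 kcal/mol at ωB97X-D/def2-TZVP.

The reaction energy moves the question from the saddle point to the two sides of the arrow. Its three values stand in the same order of levels. For the step as drawn, the calculation gives a -109.6 kcal/mol reaction energy in electronic energy between the separate, relaxed molecules of the two sides at B3LYP-D3(BJ)/def2-SVP in the gas phase. Next stands a -105.3 kcal/mol reaction energy in electronic energy between the separate, relaxed molecules of the two sides at B3LYP/6-31G(d)//B3LYP-D3(BJ)/def2-SVP in the gas phase. The sequence ends with a -110.4 kcal/mol reaction energy in electronic energy between the separate, relaxed molecules of the two sides at ωB97X-D/def2-TZVP//B3LYP-D3(BJ)/def2-SVP in the gas phase.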